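`COC(=O)[C:5]#[N+:9][N-:7]C.COC[C:3](C)=[CH2:6]`

Five atoms make up the ring in which the bonds change: C5, N9 and N7 from the one reactant, C3 and C6 from the other. The reaction as drawn is `COC(=O)[C:5]#[N+:9][N-:7]C.COC[C:3](C)=[CH2:6]>>COC[C@@:3]1(C)[N:7](C)[N:9]=[C:5](C(=O)OC)[CH2:6]1`. The step drawn here, read from left to right, is a 1,3-dipolar cycloaddition of a nitrile imine to an alkene.

The reactant with the two nitrogens holds a chain of three atoms, C5, N9 and N7. C5 carries the ester group and is drawn with a triple bond to N9, which bears a formal positive charge. N9 is joined by a single bond to N7, which bears a formal negative charge and a methyl group. The other reactant has a double bond between C3 and C6. C6 is a methylene end, and C3 carries a methyl group and a methoxymethyl group. In the product the five atoms stand in one ring, in the order C3, N7, N9, C5, C6, and the formal charges are gone. Two bonds form: C5-C6 joins the carbon with the ester group to the methylene end, and N7-C3 joins the nitrogen with the methyl group to the carbon with the two substituents. C6-C3 drops to a single bond. C5-N9 is drawn triple on the left and double on the right. C3 becomes a stereocentre, drawn with one configuration in the product. The ester group, the methyl groups and the methoxymethyl group stand outside the ring.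

From here on the account needs energies and bond orders. The level is B3LYP-D3(BJ)/def2-SVP in the gas phase, the energies are given in electronic energy and a barrier is counted from the complex of the two partners, unless something else is named. The bond orders are of Wiberg's kind, in the IAO basis. The atoms to watch along the path are the two pairs C5 and C6, N7 and C3, the ends of the two new bonds. 3% into the stretch of the path in which the bonds change, the electronic energy at B3LYP-D3(BJ)/def2-SVP in the gas phase stands at 6.1 kcal/mol above the complex of the two partners; C5-C6 is 2.62 Å long (bond order 0.07), N7-C3 is 2.77 Å long (0.04).

Where along that stretch does the transition state lie? The transition state is reached at 26% of the stretch of the path in which the bonds change. How high does it stand? The calculation finds a barrier of 8.5 kcal/mol at B3LYP-D3(BJ)/def2-SVP in the gas phase, in electronic energy, above the complex of the two partners. Beside it stands a barrier of 11.5 kcal/mol at ωB97M-V/def2-TZVP//B3LYP-D3(BJ)/def2-SVP in the gas phase, in electronic energy, above the complex of the two partners. How far have the forming bonds come there, counted in bond order? The two forming bonds have made 20% of their change in bond order at the transition state, on average: by that measure (under 40% early, over 60% late) it is early; where it lies on the way, in per cent of the stretch, is another measure. Along the path the bonds change in one stage.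

The same two pairs of atoms, C5 and C6, N7 and C3, are the ones to read again. 74% into the stretch of the path in which the bonds change, the electronic energy at B3LYP-D3(BJ)/def2-SVP in the gas phase stands at 20.5 kcal/mol below the complex of the two partners; C5-C6 is 1.58 Å long (bond order 0.93), N7-C3 is 2.06 Å long (0.61). At 74% of that stretch the path is not yet at its end: the energy there lies 39.2 kcal/mol above the minimum at the product end of the path. The step as a whole has a -59.7 kcal/mol reaction energy at B3LYP-D3(BJ)/def2-SVP in the gas phase, in electronic energy, between the minima at the two ends of the path.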